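The forecaster thought first of a shift of one carbon across a double bond. The reactant `C/N=[C:9](O)/[C:4](=[CH:7]/C)[NH2:6]` carries C9 on C4. C4 also bears the amino nitrogen N6 and is drawn with a double bond to C7. In the product `C/N=[C:9](\O)[CH:7](C)[C-:4]=[NH2+:6]` the migrating carbon stands on C7, and C4 keeps only C7 and N6 as neighbours, drawn with a negative formal charge beside a positively charged nitrogen. C9-C7 forms and C9-C4 breaks, and the three carbons make up a ring of three atoms at the saddle point.

The forecaster reasoned that a conjugated starting material would be turned into a carbene. It reasoned that this would be the reverse of an easy shift in carbenes, so the forward step should be strongly endothermic. The forecaster argued that the barrier should be at least the reaction energy plus the small climb of the return. The forecaster held that the lone pair on N6 would steady the divalent carbon, and that the same push would ease the bridged arrangement. In the forecaster's view the hydroxyl group and the imine nitrogen on C9 would make a reasonably good migrating group. Even so, the loss of conjugation and the making of a divalent carbon were expected to be costly. From the expected endothermicity the forecaster inferred that the transition state should look like the product and lie late. The new bond was expected to be already fairly short, and the old bond was expected to be noticeably stretched and the longer of the two.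

The geometry comes before the energy. The calculation starts with C9-C4 measuring 1.48 Å at the reactant end of the path and ends with C9-C7 measuring 1.52 Å at the product end of the path. Between them the calculation gives C9-C7 at 1.67 Å and C9-C4 at 1.66 Å at the transition state. For the electronic side a convention is needed: the charges are IAO charges and the bond orders are of Wiberg's kind, in the IAO basis, at B3LYP-D3(BJ)/def2-SVP. By that measure C9-C7 has covered 68% of the way to its product bond order at the transition state, while C9-C4 has covered 38% of the way to its product bond order. The calculation also finds that on average the two forming and breaking bonds stand at 53% of their change in bond order. The two bonds flanking the bridge are C4-N6 with a bond order of 1.37 and C4-C7 with a bond order of 1.21. As for the course of the change, along the path the bonds change in one stage.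

The energies follow one convention as well: unless something else is named, an energy here is an electronic energy at M06-2X/def2-TZVP on geometries from B3LYP-D3(BJ)/def2-SVP in the gas phase, and a barrier is counted from the minimum at the reactant end of the path. The calculation gives a 66.9 kcal/mol barrier in electronic energy above the minimum at the reactant end of the path at M06-2X/def2-TZVP//B3LYP-D3(BJ)/def2-SVP in the gas phase. For the whole step it gives a reaction energy of 40.1 kcal/mol in electronic energy between the minima at the two ends of the path at M06-2X/def2-TZVP//B3LYP-D3(BJ)/def2-SVP in the gas phase.

The verdicts can then be taken item by item. On the height of the climb, the blind forecast of 62.0 kcal/mol for the barrier in electronic energy above the minimum at the reactant end of the path at M06-2X/def2-TZVP//B3LYP-D3(BJ)/def2-SVP in the gas phase came out 4.9 kcal/mol too low. On the new bond, the blind forecast of 1.85 Å for C9-C7 at the transition state came out 0.18 Å too long. On the old bond, the forecast of 2.05 Å for C9-C4 came out 0.39 Å too long. On the place of the saddle point along the path, the blind forecast that the transition state would be late does not hold: the transition state is central.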